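`[H]/N=C(\C[C:8](C)([NH2:2])[CH3:9])[CH:4]=[O:1]`

Six atoms make up the ring in which the bonds change at the saddle point: O1, C4, C9, C8, N2 and H2. In the reactant `[H]/N=C(\C[C:8](C)([NH2:2])[CH3:9])[CH:4]=[O:1]` the carbon C8 carries an amino group, whose nitrogen is N2, and two methyl groups, one of them C9. The aldehyde carbon C4 with its oxygen O1 stands at the other end of the chain, on the imine carbon.

What has to happen to reach `[H]/N=C(\C/[C:8](C)=[N:2]/[H])[CH:4]([OH:1])[CH3:9]`? The methyl carbon leaves C8, so C8-C9 breaks, and it binds to the aldehyde carbon, so C9-C4 forms. The hydrogen H2 leaves the amino nitrogen, so N2-H2 breaks, and it binds to the oxygen, so O1-H2 forms. Around these four changes C8-N2 rises to a double bond and C4-O1 drops to a single bond. The product is an alcohol at C4 with a new imine at C8.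

How high is a saddle point at which a methyl group and a hydrogen both change partners within one ring? An energy needs a convention, stated once: unless something else is named, an energy here is an electronic energy at B3LYP-D3(BJ)/def2-SVP in the gas phase, and a barrier is counted from the minimum at the reactant end of the path. All structures were optimised there, the saddle point and the minima on both sides alike. The calculation finds a barrier of 58.5 kcal/mol in electronic energy above the minimum at the reactant end of the path at B3LYP-D3(BJ)/def2-SVP in the gas phase. Between the two ends of the path stands a -1.9 kcal/mol reaction energy in electronic energy between the minima at the two ends of the path at B3LYP-D3(BJ)/def2-SVP in the gas phase.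

What does the dispersion term contribute to this number? The single points that leave it out give a barrier of 60.4 kcal/mol in electronic energy above the minimum at the reactant end of the path at B3LYP/def2-SVP//B3LYP-D3(BJ)/def2-SVP in the gas phase. Stated as a difference, at B3LYP-D3(BJ)/def2-SVP, in electronic energy, the D3(BJ) dispersion term lowers the barrier, counted from the minimum at the reactant end of the path, by 1.9 kcal/mol. For the reaction itself these single points yield a -2.5 kcal/mol reaction energy in electronic energy between the minima at the two ends of the path at B3LYP/def2-SVP//B3LYP-D3(BJ)/def2-SVP in the gas phase.

What comes out when both the functional and the basis set are exchanged? The next single points return a barrier of 65.4 kcal/mol in electronic energy above the minimum at the reactant end of the path at M06-2X/def2-TZVP//B3LYP-D3(BJ)/def2-SVP in the gas phase. As for the distance from the geometry's own level, set against B3LYP-D3(BJ)/def2-SVP, M06-2X/def2-TZVP//B3LYP-D3(BJ)/def2-SVP raises the barrier, counted from the minimum at the reactant end of the path, by 6.9 kcal/mol, both in electronic energy in the gas phase. The two minima are then separated by a -2.8 kcal/mol reaction energy in electronic energy between the minima at the two ends of the path at M06-2X/def2-TZVP//B3LYP-D3(BJ)/def2-SVP in the gas phase.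

And the remaining level, with the same basis set as the one just named? For the reaction it has a -1.5 kcal/mol reaction energy in electronic energy between the minima at the two ends of the path at ωB97M-V/def2-TZVP//B3LYP-D3(BJ)/def2-SVP in the gas phase. The saddle point comes out with a barrier of 65.6 kcal/mol in electronic energy above the minimum at the reactant end of the path at ωB97M-V/def2-TZVP//B3LYP-D3(BJ)/def2-SVP in the gas phase. Against the starting value, set against B3LYP-D3(BJ)/def2-SVP, ωB97M-V/def2-TZVP//B3LYP-D3(BJ)/def2-SVP raises the barrier, counted from the minimum at the reactant end of the path, by 7.1 kcal/mol, both in electronic energy in the gas phase.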